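`C[c:2]1[n:3][cH:9][cH:6][n:5][n:11]1.CC(C)C[CH:1]=[CH2:8]`

A methyl group sits on C2 in `C[c:2]1[n:3][cH:9][cH:6][n:5][n:11]1`, and C2 stands between the ring nitrogens N3 and N11. C6 carries a hydrogen, and its ring neighbours are N5 and C9. In `CC(C)C[CH:1]=[CH2:8]`, C8 is the methylene end of the double bond and C1 bears the branched alkyl chain.

The step as drawn is `C[c:2]1[n:3][cH:9][cH:6][n:5][n:11]1.CC(C)C[CH:1]=[CH2:8]>>CC(C)C[C@@H:1]1[C@H:6]2[CH:9]=[N:3][C@:2](C)([N:11]=[N:5]2)[CH2:8]1`. As drawn, from left to right, this step is a Diels-Alder reaction of an azine with an alkene. C2-C8 and C6-C1 are the two new bonds. In the drawn product, N11-N5 rises to a double bond and C8-C1 drops to a single bond.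

The forecaster reasoned that the three ring nitrogens made the ring electron-poor and that the alkene with its alkyl chain was mildly electron-rich. It reasoned that the reaction would be demanding, since the ring carried only a methyl group and nothing polarized the alkene strongly. The forecaster judged C2 the most electron-poor ring carbon and C8 the more nucleophilic alkene end, so it expected C2-C8 to change before C6-C1. The forecaster expected a central transition state, and it expected a path in one stage through that single transition state with no intermediate.

What follows is electronic energy at B3LYP-D3(BJ)/def2-SVP in the gas phase wherever nothing else is named, with each barrier counted from the complex of the two partners. By bond order is meant the Wiberg bond order in the IAO basis, by charge the IAO charge. Watch C2-C8 and C6-C1 on the climb: 25% into the stretch of the path in which the bonds change, the electronic energy at B3LYP-D3(BJ)/def2-SVP in the gas phase stands at 15.1 kcal/mol above the complex of the two partners; C2-C8 is 2.40 Å long (bond order 0.13), C6-C1 is 2.45 Å long (0.12).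

Where does the transition state lie? The transition state lies at 54% of the stretch of the path in which the bonds change. The blind forecast that the transition state would be central holds: judged by how far the bond changes have come at the transition state, 43% on average (under 40% early, over 60% late), the transition state is central; the per cent of the stretch says where it lies on the way, which is another measure.

Do the two new bonds change together or one after the other? C2-C8 and C6-C1 are about equally far along at the transition state. Along the stretch, C2-C8 is half changed at 58% of the stretch of the path in which the bonds change. For the partner bond, C6-C1 is half changed at 60% of that stretch. As for the sequence, the blind forecast that C2-C8 would change before C6-C1 along the path stays open: the calculation does not settle it.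

The forecast that the path would run in one stage holds: the path runs in one stage.

How high is the summit? The calculation gives a barrier in electronic energy above the complex of the two partners at ωB97M-V/def2-TZVP//B3LYP-D3(BJ)/def2-SVP in the gas phase that comes to 23.3 kcal/mol. The path itself has a barrier in electronic energy above the complex of the two partners at B3LYP-D3(BJ)/def2-SVP in the gas phase that comes to 21.6 kcal/mol. The blind forecast of 27.0 kcal/mol for the barrier in electronic energy above the complex of the two partners at B3LYP-D3(BJ)/def2-SVP in the gas phase lies 5.4 kcal/mol over the calculated value.

On the descent, C2-C8 and C6-C1 are again the bonds to watch: 77% into the stretch of the path in which the bonds change, the electronic energy at B3LYP-D3(BJ)/def2-SVP in the gas phase stands at 13.0 kcal/mol above the complex of the two partners; C2-C8 is 1.85 Å long (bond order 0.73), C6-C1 is 1.93 Å long (0.68). At 77% of that stretch the path is not yet at its end: the energy there lies 22.2 kcal/mol above the minimum at the product end of the path. Overall, the step has a reaction energy of -9.2 kcal/mol in electronic energy between the minima at the two ends of the path at B3LYP-D3(BJ)/def2-SVP in the gas phase. On the same geometries the more reliable ωB97M-V/def2-TZVP gives this step a reaction energy of -14.8 kcal/mol.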